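Faced with `Clc1ccc([NH2:3])cc1.C=CC=[C:7]=[O:5]>>C=C/C=[C:7](/[NH2+:3]c1ccc(Cl)cc1)[O-:5]`, the forecaster reasoned that the lone pair on N3 should attack C7. The step drawn here, read from left to right, is a binding step of an addition of a nitrogen nucleophile to a heterocumulene (the nitrogen binds to the middle carbon and the zwitterion forms). Partner A is `[NH2:3]c1ccc(Cl)cc1`, which bears N3, and partner B is `C=CC=[C:7]=[O:5]`, which bears O5 and C7. In partner A, a chlorine stands para to the amino group on a benzene ring. Partner B is an open chain of four carbons capped by O5, and C7 is doubly bonded both to its carbon neighbour and to O5. In the drawn product, N3 bears two hydrogens, the ring and C7, with a positive formal charge, and O5 bears a negative formal charge. N3-C7 forms and C7-O5 drops to a single bond, while both hydrogens stay on N3.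

The forecaster judged the nitrogen to be a weak nucleophile because the ring would share its lone pair and the chlorine would withdraw still more. The forecaster thought that conjugation with the vinyl group would leave C7 a little less reactive. Both effects should push the barrier up. The forecaster argued that the surrounding ether medium would stabilise the separation of charge along the path. The negative charge should also spread over the oxygen and the diene fragment. The forecaster concluded that these opposing effects would set the height of the barrier above the complex. The product was expected to be charge-separated and not strongly downhill. The forecaster inferred a central transition state from that. The forecaster pictured the new bond at that point as clearly longer than the final bond.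

The calculation starts from its conventions: the level is B3LYP-D3(BJ)/ma-def2-SVP (with p functions on hydrogen) in a conductor-like polarizable continuum model of tetrahydrofuran and the energies are given in electronic energy, unless something else is named; a barrier is counted from the complex of the two partners; the geometries were optimised in that medium too. Which pairing of frontier orbitals has the narrower gap? Partner A brings the HOMO of partner A at -5.9 eV, and partner B brings the LUMO of partner B at -1.5 eV. The gap from the HOMO of partner B to the LUMO of partner A, 5.4 eV, is larger than the gap from the HOMO of partner A to the LUMO of partner B, 4.3 eV.

How high is the climb from the complex? The step has a barrier of 1.3 kcal/mol in electronic energy above the complex of the two partners at B3LYP-D3(BJ)/ma-def2-SVP (with p functions on hydrogen) in a conductor-like polarizable continuum model of tetrahydrofuran. The blind forecast of 11.0 kcal/mol for the barrier in electronic energy above the complex of the two partners at B3LYP-D3(BJ)/ma-def2-SVP (with p functions on hydrogen) in a conductor-like polarizable continuum model of tetrahydrofuran lies 9.7 kcal/mol over the calculated value. What does reshaping cost each partner? The electronic distortion energy of partner B at B3LYP-D3(BJ)/ma-def2-SVP (with p functions on hydrogen) in a conductor-like polarizable continuum model of tetrahydrofuran, 8.2 kcal/mol, is larger than that of partner A, 0.3 kcal/mol. Beside these two costs stands an electronic interaction energy of -11.5 kcal/mol between the two distorted partners at the transition state at B3LYP-D3(BJ)/ma-def2-SVP (with p functions on hydrogen) in a conductor-like polarizable continuum model of tetrahydrofuran. Between the two ends of the path, the step has a reaction energy of -1.1 kcal/mol in electronic energy between the minima at the two ends of the path at B3LYP-D3(BJ)/ma-def2-SVP (with p functions on hydrogen) in a conductor-like polarizable continuum model of tetrahydrofuran.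

Where does the new bond stand in the optimised structure? The geometry has N3-C7 measuring 2.17 Å at the transition state. The forecast of 1.98 Å for N3-C7 is 0.19 Å shorter than the calculated value. Then comes N3-C7 measuring 1.64 Å at the product end of the path.

Bonding is the next question, and here bond orders are Wiberg bond orders in the IAO basis and charges are IAO charges. The optimised structure has an N3-C7 bond order of 0.26 at the transition state beside a C7-O5 bond order of 1.86. N3-C7 has covered 35% of the way to its product bond order. How much charge has crossed between the two partners? Partner A has given up 0.24 e of charge at the transition state, and partner B has taken up 0.24 e of charge at the transition state. As for the position of the saddle point along the path, the blind forecast that the transition state would be central does not hold: the saddle point is early.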